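`CS[C:9](=[S:4])[O:7][CH2:5]/[CH:6]=[CH:1]/CC#N`

The ring of atoms in which the bonds change has six members, S4, C9, O7, C5, C6 and C1, and they can be traced in the drawn reaction `CS[C:9](=[S:4])[O:7][CH2:5]/[CH:6]=[CH:1]/CC#N>>CS[C:9]([S:4][C@@H:1](CC#N)[CH:6]=[CH2:5])=[O:7]`. As drawn, from left to right, this step is a [3,3] rearrangement of an O-allylic thiono compound to the S-allylic thiolo compound, drawn as one step. Read from left to right, the drawing says what must happen inside that ring. S4-C1 forms and O7-C5 breaks. C9-O7 rises to a double bond, S4-C9 drops to a single bond, C5-C6 rises to a double bond and C6-C1 drops to a single bond. C1 carries the side chain that ends in the cyano group. In the calculation, the six atoms at the saddle point lie roughly as in the boat form of cyclohexane.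

That saddle point is one structure, yet its barrier can be quoted as several numbers. How high is it? From which zero is it counted? How far does the number move when the geometries stay and the level changes?

For what comes now, unless something else is named, barriers are counted from the reactant at its lowest located minimum and given in electronic energy, in the gas phase, at ωB97M-V/def2-TZVP//B3LYP-D3(BJ)/def2-SVP. The step carries a barrier of 30.8 kcal/mol at ωB97M-V/def2-TZVP//B3LYP-D3(BJ)/def2-SVP in the gas phase, in electronic energy, above the reactant at its lowest located minimum.

One molecule enters the step, and the path has a reactant end of its own, which offers a second zero. Measured from there, the calculation arrives at a barrier of 30.8 kcal/mol at ωB97M-V/def2-TZVP//B3LYP-D3(BJ)/def2-SVP in the gas phase, in electronic energy, above the minimum at the reactant end of the path.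

The next question concerns the level, with the same geometries kept throughout. The barrier in electronic energy above the reactant at its lowest located minimum in the gas phase, always with the saddle point and the minima on both sides as optimised at B3LYP-D3(BJ)/def2-SVP, comes to 24.9 kcal/mol at B3LYP-D3(BJ)/def2-SVP, 28.4 kcal/mol at B3LYP/6-31G(d), 23.9 kcal/mol at B3LYP-D3(BJ)/def2-TZVP, 28.2 kcal/mol at PBE0-D3(BJ)/def2-SVP and 30.8 kcal/mol at ωB97M-V/def2-TZVP. Each of these values can also be set against the level of the geometries, one pairing at a time. Take the basis set alone: in electronic energy in the gas phase, the change from B3LYP-D3(BJ)/def2-SVP to B3LYP-D3(BJ)/def2-TZVP//B3LYP-D3(BJ)/def2-SVP moves the barrier, counted from the reactant at its lowest located minimum, by 1.0 kcal/mol: the two values count as about the same. Take the functional next: in electronic energy in the gas phase, the change from B3LYP-D3(BJ)/def2-SVP to PBE0-D3(BJ)/def2-SVP//B3LYP-D3(BJ)/def2-SVP raises the barrier, counted from the reactant at its lowest located minimum, by 3.3 kcal/mol. A third pairing completes the comparison: in electronic energy in the gas phase, the change from B3LYP-D3(BJ)/def2-SVP to B3LYP/6-31G(d)//B3LYP-D3(BJ)/def2-SVP raises the barrier, counted from the reactant at its lowest located minimum, by 3.5 kcal/mol.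

The path ends at the S-allylic product `[CH2:5]=[CH:6][C@H:1](CC#N)[S:4][C:9](=[O:7])SC`, where S4 is bonded to C1 and C9 carries a carbon-oxygen double bond. The path has a reaction energy of -8.5 kcal/mol at B3LYP-D3(BJ)/def2-SVP in the gas phase, in electronic energy, between the minima at the two ends of the path. The step has a reaction energy of -9.8 kcal/mol at ωB97M-V/def2-TZVP//B3LYP-D3(BJ)/def2-SVP in the gas phase, in electronic energy, between the minima at the two ends of the path.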